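Read from the drawing `C[N@@+:9](c1cc(F)cc(F)c1)([CH2:3][C:5]#[CH:6])[O-:1]>>C[N:9](c1cc(F)cc(F)c1)[O:1][CH:6]=[C:5]=[CH2:3]`, the reacting nitrogen N9 carries four groups and a formal positive charge: a methyl group, a phenyl ring with fluorine at both meta positions, the oxygen O1 with a formal negative charge, and the methylene carbon C3. The step drawn here, read from left to right, is a [2,3] shift of propargylamine N-oxides to O-allenyl hydroxylamines. C3 is the carbon of a propargyl group: it is joined to C5, and C5 is joined by a triple bond to the terminal carbon C6, which carries one hydrogen. The atoms O1, N9, C3, C5 and C6 make an open chain in the reactant, with O1 at one end and C6 at the other. Between these two ends C6-O1 forms, and at the nitrogen C3-N9 breaks. C5-C3 rises to a double bond, while C6-C5, drawn triple in the reactant, is drawn double in the product. The product is an allene with an oxygen on one terminus: C6 bears O1 and one hydrogen, C3 is a terminal methylene, and O1 links C6 to N9, with both O1 and N9 formally neutral. Measured from the reactant at its lowest located minimum, the two barriers share one level, B3LYP-D3(BJ)/def2-SVP, which also gave geometries and harmonic frequencies; the gas counts as ideal, 1 atm, 298.15 K; in this class one molecule passes through the saddle point. The Gibbs free energy of activation is the electronic barrier plus the changes in zero-point energy and thermal enthalpy, plus the entropy term, which is minus the temperature times the change in entropy. This step's correction, -1.9 kcal/mol, is the barrier in free energy, 10.2 kcal/mol, less the electronic barrier, 12.1 kcal/mol. -0.3 kcal/mol is the entropy term by itself: translation and nearly all rotation of the single molecule carry through to the saddle point unchanged. The class is counted over 36 steps: their median correction is -1.8 kcal/mol, and four in five of them fall between -2.1 kcal/mol and -0.8 kcal/mol; the step told here lies inside that range. Taking 1.8 kcal/mol off the electronic barrier of each of these steps gave the one in free energy to within 1.0 kcal/mol in at least four cases in five: the margin to keep. For this step the median correction gives 10.3 kcal/mol, the computed barrier 10.2 kcal/mol: a gap of 0.1 kcal/mol, inside the margin. This step's electronic barrier is better taken from ωB97M-V/def2-TZVP, which on the same geometries gives 21.8 kcal/mol.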